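Student: Here is the step, `O=[S@:5]1[O:9][CH2:3][CH:6]=[CH:4][C@H:8]1Cc1ccccc1>>O=[S:5]=[O:9].c1ccc(C/[CH:8]=[CH:4]/[CH:6]=[CH2:3])cc1`; which bonds have to be broken and made to get from the left side to the right?

Tutor: Two bonds have to break, C8-S5 and C3-O9. On the product side C8-C4 rises to a double bond, C6-C3 rises to a double bond, O9-S5 rises to a double bond, and C4-C6 drops to a single bond. As drawn, from left to right, this step is a retro-hetero-Diels-Alder loss of sulfur dioxide from a sultine to a diene. On the left stands one molecule, the sultine `O=[S@:5]1[O:9][CH2:3][CH:6]=[CH:4][C@H:8]1Cc1ccccc1`, a six-membered ring that runs S5, O9, C3, C6, C4, C8 and back to S5. The sulfur S5 carries a further oxygen outside the ring, doubly bonded, and is drawn as a stereocentre. C3 is a methylene group between O9 and the ring's alkene carbon C6. C8 bears one hydrogen and the benzyl group, and it is drawn as a stereocentre as well. On the right stand two separate molecules. One is sulfur dioxide, `O=[S:5]=[O:9]`, which holds S5 and O9. The other is the diene `[CH2:3]=[CH:6]/[CH:4]=[CH:8]/Cc1ccccc1`, an open chain of the four carbons C3, C6, C4 and C8, with a methylene end at C3 and the benzyl group on C8. Its double bond between C8 and C4 is drawn trans, and the diene has no stereocentre as drawn.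

Each reaction energy is taken between the separate, relaxed molecules of the two sides; one set of geometries, optimised at B3LYP-D3(BJ)/def2-SVP, serves both levels; the energies are electronic, in the gas phase. For this step the calculation gives a reaction energy of 11.7 kcal/mol at M06-2X/def2-TZVP and of 9.3 kcal/mol at ωB97M-V/def2-TZVP, a shift of -2.4 kcal/mol. In this class, with 326 steps counted, the shift has a median of -2.0 kcal/mol, eight of ten from -2.5 kcal/mol to -1.1 kcal/mol; this step is among those counted and lies inside that span. For a further step of this class, the estimate of the reaction energy at ωB97M-V/def2-TZVP is the value at M06-2X/def2-TZVP less 2.0 kcal/mol, allowing 0.9 kcal/mol (how far that span reaches from its median); that margin is on the change of level alone. This step by the rule: 11.7 kcal/mol less 2.0 kcal/mol comes to 9.7 kcal/mol, where ωB97M-V/def2-TZVP gives 9.3 kcal/mol, 0.4 kcal/mol away, inside the margin.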